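The bonds to be made and broken can be read from the labels of `[CH3:7][OH:8].CCCC[C:5](C)=[O:2]>>[CH2:7]=[O:8].CCCC[C@H:5](C)[OH:2]`. H7-C5 and H8-O2 form, and H7-C7 and O8-H8 break.

What are the molecules? On the left stand methanol, `CO`, and the ketone `CCCCC(C)=O`. On the right stand formaldehyde, `C=O`, and the secondary alcohol `CCCC[C@H](C)O`. All four are neutral as drawn, and each side holds one alcohol and one carbonyl compound.

As drawn, from left to right, this step is an uncatalysed transfer of two hydrogens from an alcohol to a carbonyl group.

Where does each hydrogen go? H7 sits on C7 in methanol and ends on C5 in the secondary alcohol. H8 sits on O8 in methanol and ends on O2. One hydrogen passes from carbon to carbon, the other from oxygen to oxygen, and both leave the same molecule for the same partner.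

What becomes of the two carbon-oxygen bonds? C7-O8 is a single bond in methanol and rises to a double bond in formaldehyde. C5-O2 is a double bond in the ketone and drops to a single bond in the secondary alcohol. Two bonds form, two break and these two change their order, so the step touches six bonds among six named atoms.

What sits on the carbon that gives up H7? C7 bears O8 and two other hydrogens, which stay on it, and it carries no carbon group. Those two hydrogens are the ones found on formaldehyde, and O8 ends with C7 as its one neighbour.

What sits on the carbon that takes up H7? C5 is the carbonyl carbon of the ketone, and it bears a methyl group and a straight butyl chain. O2 is bonded to C5 alone in the ketone. In the secondary alcohol C5 bears four different groups: the methyl group, the butyl chain, the former H7 and the hydroxyl group made of O2 and the former H8. It is drawn there as a stereocentre with one configuration.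

Counted from the complex of the two partners, the energies are electronic, at B3LYP-D3(BJ)/def2-SVP in the gas phase; how far a bond has come is measured by the share made of its change in Wiberg bond order from end to end of the path. This step's barrier is 35.3 kcal/mol and its reaction energy +11.7 kcal/mol. The saddle point has H7-C5 at 1.35 Å (bond order 0.45), H8-O2 at 1.14 Å (bond order 0.49), H7-C7 at 1.34 Å (bond order 0.48) and O8-H8 at 1.25 Å (bond order 0.38).

On the mean the four forming and breaking bonds have come 52% of their way at the saddle point; the 125 steps of its class computed alike show a median of 51%, eight of ten between 48% and 53%: this step lies at the upper edge of that span, within a point of its end. Up to a reaction energy of +6.0 kcal/mol, their median, these steps make up the less uphill half, with saddle points at a median of 50%; the other half at 52%: in this class the bonds have come less far at the saddle points of the less uphill steps; this step is of the more uphill half. Three classes computed alike, in the order of their median reaction energies, each with that median and with the median of how far the bonds have come at its saddle points: a 1,5-electrocyclisation of an N-vinyl nitrile imine, 103 steps: -39.9 kcal/mol, 26%; a 1,3-dipolar cycloaddition of an azide to an alkene, 470 steps: -20.4 kcal/mol, 35%; this step's class, 125 steps: +6.0 kcal/mol, 51%. In this step's class the bonds have come within 3 points of the class's median in eight of ten or more of the steps: so much to allow for on a next step of the class; less far the less uphill that next step is. At the more reliable ωB97M-V/def2-TZVP the median reaction energy for the 1,5-electrocyclisation of an N-vinyl nitrile imine would be about -51 kcal/mol in place of -39.9 kcal/mol.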